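`[CoH:4]<-1(<-[CH2:5]=[CH:3]1COc1ccc(cc1)[C@H](CO)NC[C@@H]1[C@@H](O)[C@H](CN1)O)(<-[C-:1]#[O+])(<-[P:2](C)(C)c1ccccc1)<-[C-]#[O+]`

A: The organic partner is an aryl allyl ether. Its terminal alkene C3-C5 lies side-on on Co4, and the aryl ring also carries an amino alcohol arm ending in a pyrrolidine diol.

`[CoH:4]<-1(<-[CH2:5]=[CH:3]1COc1ccc(cc1)[C@H](CO)NC[C@@H]1[C@@H](O)[C@H](CN1)O)(<-[C-:1]#[O+])(<-[P:2](C)(C)c1ccccc1)<-[C-]#[O+]>>[Co:4]([C@@H:3](COc1ccc(cc1)[C@@H](NC[C@H]1NC[C@@H]([C@@H]1O)O)CO)[CH3:5])(<-[C-]#[O+])(<-[P:2](C)(C)c1ccccc1)<-[C-:1]#[O+]`

A: What else does the metal hold?

B: H4 sits on Co4 as a hydride. In the starting complex Co4 carries dimethylphenylphosphine and two carbon monoxide ligands. At the start P2 stands beside H4 on Co4, and at the end it still stands beside H4.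

A: What kind of step is this?

B: What happens here is an insertion of an alkene into a cobalt-hydrogen bond that gives the branched alkyl. C5-H4 forms, and Co4-H4 and Co4-C5 pass into an agostic contact.

A: How was it computed?

B: Behind both energies and geometries stands OrbMol v2, which is a neural network potential; OrbMol v2 imitates ωB97M-V/def2-TZVPD, and a small network taught at this level on like steps corrected both geometries and energies. The complex was computed as a singlet throughout. One arrangement of the ligands was computed.

A: What did the forecast say?

B: The forecaster saw the drawing, the kind of step, the method and a note on the starting form, but no number. The forecaster judged the metal a saturated, electron-rich centre, with a hydride, a side-on alkene and good ligands around it. It reasoned that insertion left an electron-poor alkyl, partly repaid by a weak contact with a carbon-hydrogen bond of the new methyl group. It expected the alkene to turn first until C5 faced H4, at a cost in back-donation, with the phenyl-bearing phosphine P2 pressing on the turning alkene. It reasoned that the branched direction put the substituted C3 on the metal with its aryloxymethyl arm near the ligands, yet it judged hydride migration on a first-row metal easy. It expected a mildly downhill step, with the new bonds offset by the lost electron count and a crowded secondary alkyl. It pictured an early to central, three-centre saddle point, with Co4-H4 stretched only a little and C5-H4 still long.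

A: What did the calculation find?

B: The scale is gas-phase electronic energy, from the starting form. The path passes through a saddle point 9.4 kcal/mol above the start. A single initial conformer lies behind the barrier. The end lies 1.4 kcal/mol above the start. That leaves a barrier that comes to 8.0 kcal/mol for the way back.

A: How did the forecast do on the energies?

B: The forecast of 13.0 kcal/mol for the barrier was 3.6 kcal/mol too high. On the end minus the start the forecaster said -5.0 kcal/mol, which is 6.4 kcal/mol too low.

A: And the moving hydrogen?

B: C5-H4 is 1.67 Å at the top of the barrier and 1.17 Å in the final form. Co4-H4 passes from 1.46 Å in the starting form to 1.49 Å at the top of the barrier and to 1.73 Å in the final form. The guess for C5-H4 at the transition state, 1.63 Å, turned out 0.04 Å too short. The guess of 1.54 Å for Co4-H4 in the transition structure ended up 0.05 Å too long.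

A: What happens to the alkene and the other ligands?

B: The alkene starts turned across the bond from Co4 to H4 and has not fully lined up at the saddle point. At the top of the barrier C3-C5 stands at 1.41 Å; it is 1.40 Å in the starting form and 1.50 Å in the final form. Co4-C5 goes from 2.03 Å through 2.09 Å at the top of the barrier to 2.19 Å. Co4-C3 is 2.05 Å at the top of the barrier and 1.96 Å in the final form. Co4-P2 goes from 2.16 Å in the starting form to 2.21 Å at the top of the barrier and to 2.24 Å in the final form. Co4-C1 goes from 1.80 Å through 1.76 Å at the top of the barrier to 1.74 Å.

A: What holds the final form together?

B: At the end H4 and C5 are held by Co4 in an agostic contact that is not drawn.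

A: What stays open?

B: Electronic energies contain no zero-point energy, and a hydrogen moves in this step. No other reactive group of the molecule was tried. Which carbon ends on cobalt was set by the drawing and not found by the calculation.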